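`C1C[N+:4]([O-:2])=[CH:7]C1.FC(F)[C:1]#[CH:6]>>FC(F)[C:1]1=[CH:6][O:2][N:4]2CCC[C@@H:7]21`

`C1C[N+:4]([O-:2])=[CH:7]C1.N#CC[C:1]#[CH:6]>>N#CC[C:1]1=[CH:6][O:2][N:4]2CCC[C@@H:7]21`

One class holds both reactions shown: taken from left to right as drawn, either one is a 1,3-dipolar cycloaddition of a nitrone to an alkyne.

The difluoromethyl member and the cyanomethyl member start from one and the same nitrone, `[O-:2][N+:4]1=[CH:7]CCC1`: a ring of five atoms that holds N4 and C7, with C7 double-bonded to N4, and with O2 on N4, N4 drawn positive and O2 negative. Beside it on the left-hand side stands a terminal alkyne, with C1 triple-bonded to C6 and a hydrogen on C6: `[CH:6]#[C:1]C(F)F` in the difluoromethyl member, `[CH:6]#[C:1]CC#N` in the cyanomethyl member. The right-hand side of each reaction is a single molecule, `FC(F)[C:1]1=[CH:6][O:2][N:4]2CCC[C@H:7]12` for the difluoromethyl member and `N#CC[C:1]1=[CH:6][O:2][N:4]2CCC[C@H:7]12` for the cyanomethyl member. In both, C7-C1 forms and O2-C6 forms, and these two new bonds close a second ring of five atoms, N4, O2, C6, C1 and C7, fused to the first at N4 and C7. C7-N4 drops to a single bond and C1-C6 drops to a double bond; the charges drawn on N4 and O2 are gone. The one group that changes from member to member is the group on C1: a carbon bearing two fluorines and a hydrogen in the difluoromethyl member, a methylene carrying a cyano group in the cyanomethyl member. On each side of both reactions, this group sits directly on C1, an atom whose bonds change.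

Lower means further towards the negative; at 1.0 kcal/mol or less apart, two reaction energies are too close to call; the reaction energies compared are electronic ones, from the single level B3LYP-D3(BJ)/def2-SVP; structures are not part of the comparison: reactants and products are the gas-phase ones in both media; a reaction energy is, for both members, the difference between the separate, relaxed molecules of the two sides, left-hand side subtracted from right-hand side.

In the gas phase, -57.0 kcal/mol is computed as the reaction energy of the difluoromethyl member, -52.4 kcal/mol as that of the cyanomethyl member; the difluoromethyl member's reaction energy is the lower of the two, by 4.6 kcal/mol.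

Taken in a conductor-like polarizable continuum model of acetonitrile, the reaction energy is -52.1 kcal/mol in the difluoromethyl member's case and -46.9 kcal/mol in the cyanomethyl member's: the difluoromethyl member is lower in reaction energy by 5.2 kcal/mol.

The difference, the cyanomethyl member's reaction energy less the difluoromethyl member's, is itself a reaction energy: that of a formal exchange, the cyanomethyl member's reaction run forwards and the difluoromethyl member's run backwards.

The shifts from the gas phase to the conductor-like model of acetonitrile are +4.9 kcal/mol (the difluoromethyl member) and +5.5 kcal/mol (the cyanomethyl member): the difference goes from +4.6 kcal/mol to +5.2 kcal/mol, a change of 0.6 kcal/mol.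

For 301 pairs from 307 reactions of the class, signs aside, the median is 5.4 kcal/mol for a reaction energy's shift and 0.4 kcal/mol for a difference's change, and 1.0 kcal/mol bounds the change in eight pairs out of ten; ranking is possible in the gas phase for 193 pairs: in the conductor-like model of acetonitrile the ranking comes out the same in 174, opposite in none, too close to call in 19; that count includes this pair.

For a pair of the class that was not counted, the difference in the gas phase serves as the estimate in the conductor-like model of acetonitrile, to within 1.0 kcal/mol eight times out of ten; in 174 of the 193 ranked pairs the lower member stays the same; for a single reaction energy the median shift is 5.4 kcal/mol, two times the difference's 0.4 kcal/mol or more; the accuracy of the continuum model is not what these counts test.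

The rule, applied to this pair, misses by 0.6 kcal/mol, within the 1.0 kcal/mol allowed; and the difluoromethyl member keeps the lower reaction energy from the gas phase to the conductor-like model of acetonitrile.

How often such an estimate holds was counted on some computed cases of the class; for further cases it may hold less often.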